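Which bonds change in `O=C[C:2]1=[CH:4][CH2:3][S:6](=O)(=O)[CH2:1][CH:7]=[CH:5]1>>O=C/[C:2]([CH:4]=[CH2:3])=[CH:5]/[CH:7]=[CH2:1].O=[S:6]=O`, and what are the molecules on its two sides? C3-S6 and C1-S6 have to break; C3-C4, C2-C5 and C7-C1 each rises to a double bond, and C4-C2 and C5-C7 each drops to a single bond. The step drawn here, read from left to right, is a cheletropic loss of sulfur dioxide from a 2,7-dihydrothiepine 1,1-dioxide to a hexa-1,3,5-triene whose middle double bond is cis along the chain. The left side holds one molecule, `O=C[C:2]1=[CH:4][CH2:3][S:6](=O)(=O)[CH2:1][CH:7]=[CH:5]1`, a seven-membered ring of six carbons and one sulfur, S6. S6 carries two doubly bonded oxygens and is joined in the ring to C3 and C1, which are both methylene carbons. Going round from C3, the ring atoms are C4, C2, C5, C7 and C1. C4, C5 and C7 each bear one hydrogen, and C2 bears the formyl group and no hydrogen. The right side holds two molecules. One is the aldehyde `[CH2:1]=[CH:7]/[CH:5]=[C:2](\[CH:4]=[CH2:3])C=O`, an open chain of six carbons in the sequence C3, C4, C2, C5, C7, C1, with C3 and C1 as its two methylene ends. The other is sulfur dioxide, `O=[S:6]=O`, in which S6 and its two oxygens stand alone, with no carbon partner. Both levels are run on one set of geometries, from B3LYP-D3(BJ)/def2-SVP; each reaction energy is taken between the separate, relaxed molecules of the two sides; all energies are electronic energies in the gas phase. From B3LYP-D3(BJ)/def2-SVP to ωB97M-V/def2-TZVP this step's reaction energy goes from 11.0 kcal/mol to 20.1 kcal/mol: a shift of +9.1 kcal/mol. For this class (137 counted steps), the median shift is +7.2 kcal/mol, with eight of ten between +5.3 kcal/mol and +8.6 kcal/mol; among those counted, this step lies over that span. On a further step of the class, the estimate of the reaction energy at ωB97M-V/def2-TZVP is the value at B3LYP-D3(BJ)/def2-SVP plus 7.2 kcal/mol, with a margin of 1.9 kcal/mol (how far that span reaches from its median); what the margin covers is the shift's spread among the counted steps, not the error of either level. On this step: 11.0 kcal/mol plus 7.2 kcal/mol gives 18.2 kcal/mol, where ωB97M-V/def2-TZVP gives 20.1 kcal/mol; the two values lie 1.9 kcal/mol apart, inside the margin; since the margin is the span's longer side, a step beyond the end nearer the median can still lie inside it.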